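`CC(C)(C)[C:3]1=[C:2](C(F)(F)F)[O:6][C:10](=[O:7])[C:4]1=[O:5]`

A tert-butyl group sits on C3 and a trifluoromethyl group on C2, the two ends of the ring double bond C3-C2. O6 is the ring oxygen, joined to C2 and to C10. C10 and C4 are neighbours in the ring, and each carries a carbonyl oxygen: O7 on C10, O5 on C4. That makes a five-membered ring, with both carbonyl carbons side by side.

The step as drawn is `CC(C)(C)[C:3]1=[C:2](C(F)(F)F)[O:6][C:10](=[O:7])[C:4]1=[O:5]>>CC(C)(C)[C:3]([C:2](C(F)(F)F)=[O:6])=[C:4]=[O:5].[C-:10]#[O+:7]`.

As drawn, from left to right, this step is a loss of carbon monoxide from a furan-2,3-dione to an alpha-oxoketene.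

Reading the drawing: two bonds break, O6-C10 and C10-C4, and C10 leaves with O7 as carbon monoxide. O6-C2 rises to a double bond, C4-C3 rises to a double bond, C10-O7 rises to a triple bond, and C3-C2 drops to a single bond.

The saddle point and the minima on both sides were optimised at B3LYP-D3(BJ)/def2-SVP, and every other level below is a single point on those structures. Open questions: how high is the barrier for this step, how far does that number differ from level to level, and what does the reaction energy come to at each level?

Unless something else is named, an energy here is an electronic energy at B3LYP-D3(BJ)/def2-SVP in the gas phase, and a barrier is counted from the reactant at its lowest located minimum.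

Shifts come first, taking one functional after another and, within a functional, one basis set after another. Set against B3LYP-D3(BJ)/def2-SVP, B3LYP-D3(BJ)/def2-TZVP//B3LYP-D3(BJ)/def2-SVP lowers the barrier, counted from the reactant at its lowest located minimum, by 4.2 kcal/mol, both in electronic energy in the gas phase. On to the next functional: set against B3LYP-D3(BJ)/def2-SVP, M06-2X/6-31G(d)//B3LYP-D3(BJ)/def2-SVP raises the barrier, counted from the reactant at its lowest located minimum, by 1.3 kcal/mol, both in electronic energy in the gas phase. The third functional comes with three basis sets. Set against B3LYP-D3(BJ)/def2-SVP, ωB97X-D/def2-SVP//B3LYP-D3(BJ)/def2-SVP raises the barrier, counted from the reactant at its lowest located minimum, by 5.6 kcal/mol, both in electronic energy in the gas phase. With the second of these, set against B3LYP-D3(BJ)/def2-SVP, ωB97X-D/def2-TZVP//B3LYP-D3(BJ)/def2-SVP raises the barrier, counted from the reactant at its lowest located minimum, by 1.6 kcal/mol, both in electronic energy in the gas phase. With the third, set against B3LYP-D3(BJ)/def2-SVP, ωB97X-D/6-311+G(d,p)//B3LYP-D3(BJ)/def2-SVP moves the barrier, counted from the reactant at its lowest located minimum, by 0.6 kcal/mol, which counts as about the same, both in electronic energy in the gas phase.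

Now the barriers themselves, in the same order. The geometry's own level starts the series, and the calculation has a barrier in electronic energy above the reactant at its lowest located minimum at B3LYP-D3(BJ)/def2-SVP in the gas phase that comes to 34.4 kcal/mol. Next in line stands a barrier in electronic energy above the reactant at its lowest located minimum at B3LYP-D3(BJ)/def2-TZVP//B3LYP-D3(BJ)/def2-SVP in the gas phase that comes to 30.2 kcal/mol. Then comes a barrier in electronic energy above the reactant at its lowest located minimum at M06-2X/6-31G(d)//B3LYP-D3(BJ)/def2-SVP in the gas phase that comes to 35.7 kcal/mol. The third functional opens with a barrier in electronic energy above the reactant at its lowest located minimum at ωB97X-D/def2-SVP//B3LYP-D3(BJ)/def2-SVP in the gas phase that comes to 40.0 kcal/mol. Its second basis set carries a barrier in electronic energy above the reactant at its lowest located minimum at ωB97X-D/def2-TZVP//B3LYP-D3(BJ)/def2-SVP in the gas phase that comes to 36.0 kcal/mol. Its third carries a barrier in electronic energy above the reactant at its lowest located minimum at ωB97X-D/6-311+G(d,p)//B3LYP-D3(BJ)/def2-SVP in the gas phase that comes to 34.9 kcal/mol.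

Now the two sides of the step, the ring against the alpha-oxoketene plus carbon monoxide. The series opens with a 15.4 kcal/mol reaction energy in electronic energy between the separate, relaxed molecules of the two sides at B3LYP-D3(BJ)/def2-SVP in the gas phase. Next in line stands a 6.7 kcal/mol reaction energy in electronic energy between the separate, relaxed molecules of the two sides at B3LYP-D3(BJ)/def2-TZVP//B3LYP-D3(BJ)/def2-SVP in the gas phase. Then comes a 13.9 kcal/mol reaction energy in electronic energy between the separate, relaxed molecules of the two sides at M06-2X/6-31G(d)//B3LYP-D3(BJ)/def2-SVP in the gas phase. The third functional opens with a 17.6 kcal/mol reaction energy in electronic energy between the separate, relaxed molecules of the two sides at ωB97X-D/def2-SVP//B3LYP-D3(BJ)/def2-SVP in the gas phase. Its second basis set carries a 9.5 kcal/mol reaction energy in electronic energy between the separate, relaxed molecules of the two sides at ωB97X-D/def2-TZVP//B3LYP-D3(BJ)/def2-SVP in the gas phase. Its third carries a 9.2 kcal/mol reaction energy in electronic energy between the separate, relaxed molecules of the two sides at ωB97X-D/6-311+G(d,p)//B3LYP-D3(BJ)/def2-SVP in the gas phase.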